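In `CCC[C:7](=[S:1])[O:9][c:8]1ccccc1`, C7 is the carbon of a thiocarbonyl group and has three neighbours: S1 by a double bond, O9 by a single bond, and a straight propyl chain attached through its methylene end. O9 carries C8 on its other side, and C8 is a ring carbon of an unsubstituted phenyl group, flanked by two ring carbons that each bear a hydrogen. S1 is terminal, with C7 as its one partner. On the product side stands the isomer `CCC[C:7]([S:1][c:8]1ccccc1)=[O:9]`, a thioester. Each side is neutral, with no formal charge on any atom. The step drawn here, read from left to right, is a 1,3 shift of an aryl group from oxygen to sulfur in O-aryl thiono compounds. The new bond is C8-S1, between the phenyl ring carbon and the sulfur. C8-O9 breaks, and C8 passes from O9 to S1. O9 is terminal in the product, with C7 as its one partner. Between C7 and its two heteroatoms the drawing exchanges the bond types: O9-C7 rises to a double bond, and C7-S1 drops to a single bond. C7 is a carbonyl carbon on the product side, and S1 links it to the phenyl ring. All energies are electronic energies in the gas phase; the geometries come from B3LYP-D3(BJ)/def2-SVP and stay the same at both levels; a reaction energy is the difference between the reactant and the product, each at its lowest located minimum. At M06-2X/def2-TZVP this step's reaction energy is -11.3 kcal/mol; at ωB97M-V/def2-TZVP it is -12.3 kcal/mol, a shift of -1.0 kcal/mol. Among the 253 steps counted for this class, the shift has a median of -1.2 kcal/mol, eight of ten from -1.5 kcal/mol to -1.1 kcal/mol; this step, not one of those counted, lies over that span. On a further step of the class, the estimate of the reaction energy at ωB97M-V/def2-TZVP is the value at M06-2X/def2-TZVP less 1.2 kcal/mol, with a margin of 0.3 kcal/mol, as far as that span reaches from the median; the margin is on the shift between the two levels alone, not on how accurate either level is. Worked on this step, -11.3 kcal/mol less 1.2 kcal/mol makes -12.5 kcal/mol; the calculation at ωB97M-V/def2-TZVP has -12.3 kcal/mol, 0.2 kcal/mol away, inside the margin; the rule aside, 1.0 kcal/mol separates the value at M06-2X/def2-TZVP from the value at ωB97M-V/def2-TZVP; a step beyond the span's end nearer the median can still lie inside the margin, which is the span's longer side.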